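In `COC[C@@H:9]1[CH2:3][N:1]1[N:4]=O>>COC[CH:9]=[CH2:3].O=[N+:4]=[N-:1]`, which of the two ring bonds at N1 gives way first, if either does?

The step drawn here, read from left to right, is a cheletropic loss of nitrous oxide from an N-nitrosoaziridine.

Start with what you can read off the drawing. On the left you have a three-membered ring of N1, C3 and C9. C3 is a plain methylene end, C9 carries one hydrogen and the methoxymethyl group, and N1 carries the nitroso group through N4. Now look to the right. The ring is gone, and you have two separate molecules: one holds C9 and C3, the other holds N1, N4 and the oxygen.

What has to change? Two bonds must break, C9-N1 and C3-N1. No bond forms between atoms that were apart. C9-C3 rises to a double bond, and N1-N4 rises to a double bond.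

Notice that the two ring carbons differ. Does that difference show up in the two bonds they make to N1? Begin with the starting ring, which has C9-N1 measuring 1.45 Å at the reactant end of the path and C3-N1 measuring 1.44 Å. Move on to the saddle point, and the optimised structure has 2.05 Å for C9-N1 and 1.64 Å for C3-N1 at the transition state.

How far has each bond come? A word on terms: the charges are IAO charges and the bond orders are of Wiberg's kind, in the IAO basis, at B3LYP-D3(BJ)/def2-SVP. In the calculation, C9-N1 has made 59% of its change in bond order at the transition state, and C3-N1 has made 29% of its change in bond order. Along the path C3-N1 lags behind C9-N1.

And the two bonds that gain order? The saddle point carries a bond order of 1.25 for C9-C3 at the transition state and a bond order of 1.57 for N1-N4.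

Where does this point lie between the two ends? The two breaking bonds have made 44% of their change in bond order on average, and the transition state is central. Is there an intermediate to look for along the way? Here the path has a single stage.

Now for the energy, and you need the convention: barriers are counted from the reactant at its lowest located minimum; unless something else is named they are given in electronic energy with zero-point energy, in the gas phase, at ωB97M-V/def2-TZVP//B3LYP-D3(BJ)/def2-SVP. How high is the climb? The calculation gives a barrier of 25.4 kcal/mol in electronic energy with zero-point energy above the reactant at its lowest located minimum at ωB97M-V/def2-TZVP//B3LYP-D3(BJ)/def2-SVP in the gas phase.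

Where does the step end? The two products stand at a -23.4 kcal/mol reaction energy in electronic energy with zero-point energy between the separate, relaxed molecules of the two sides at ωB97M-V/def2-TZVP//B3LYP-D3(BJ)/def2-SVP in the gas phase.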